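`N(C(=O)C)(c1ccc(/C=C2/S/C(NC2=O)=N/c2cccc(Cl)c2)c[c:9]1)C[CH:8]=[CH2:7]`

A: C9 is the ring carbon with the open valence. It sits next to the ring carbon bearing the acetamide nitrogen. That nitrogen also carries the allyl group, with C8 as its internal alkene carbon and C7 as its terminal one: `N(C(=O)C)(c1ccc(/C=C2/S/C(NC2=O)=N/c2cccc(Cl)c2)c[c:9]1)C[CH:8]=[CH2:7]>>c1c(c[c:9]2[C@H:8](CN(c2c1)C(=O)C)[CH2:7])/C=C1/S/C(=N/c2cccc(c2)Cl)NC1=O`.

B: What changes between the two sides?

A: C8-C9 forms and C7-C8 turns into a single bond. The open valence stands on C7 in the product. The reaction is a five-membered ring closure by an aryl radical on an allyl group.

B: What should one expect from the structures alone?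

A: The forecaster reasoned that an aryl radical would be very reactive because its unpaired electron would sit in an orbital of high s character. Trading a pi bond for a strong new carbon-carbon bond should be strongly exothermic, so the transition state should be early with a long forming bond. The forecaster expected a low intrinsic barrier for such an addition. It judged that the tether would add some cost because the allyl group would have to rotate its double bond over the radical orbital.

B: So what does the saddle point look like?

A: The optimised structure shows C8-C9 of length 2.33 Å in the transition structure. The guess of 2.32 Å for C8-C9 was 0.01 Å too short. The product has a C8-C9 separation of 1.52 Å in the path's last minimum.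

B: And the alkene bond?

A: The reactant has C7-C8 at 1.32 Å at the path's reactant end, the saddle point C7-C8 at 1.34 Å at the saddle and the product C7-C8 at 1.48 Å at the path's end.

B: How large is the barrier?

A: Behind geometries and energies stands the neural network potential OrbMol v2. Throughout, barriers count from the minimum on the reactant side, in gas-phase electronic energy. The calculation finds a barrier of 2.8 kcal/mol. The blind guess of 6.0 kcal/mol for the barrier came out 3.2 kcal/mol too high. The path was followed from a single initial conformer.

B: And the balance of the whole step?

A: For this closure the computation yields a reaction energy of -35.1 kcal/mol from one end of the path to the other. The potential was fitted to ωB97M-V/def2-TZVPD.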